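Confronted with `N#Cc1ccc([N:4]=[N+:1]=[N-:7])cc1.c1cc([C:9]#[CH:5])co1>>N#Cc1ccc(-[n:4]2[n:1][n:7][c:9](-c3ccoc3)[cH:5]2)cc1`, the forecaster reasoned that the substituents would set the electronics of the pairing. The step drawn here, read from left to right, is a 1,3-dipolar cycloaddition of an azide to an alkyne. Partner A is `N#Cc1ccc([N:4]=[N+:1]=[N-:7])cc1`, which bears N1, N4 and N7, and partner B is `[CH:5]#[C:9]c1ccoc1`, which bears C5 and C9.

As drawn, N4 carries the benzene ring, and the cyano group stands para to it on that ring. N1 stands in the middle of the azide chain, with N4 and N7 at its two ends. C5 and C9 are joined by the triple bond; C9 carries the furan ring and C5 carries the terminal hydrogen. Two bonds form, N4-C5 and N7-C9, so each end of the chain finds one alkyne carbon. The product ring has five members, three of them nitrogen.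

The forecaster reasoned that the cyano group would draw electron density from the azide and lower its accepting orbital. The forecaster argued that the furan ring would raise the donating orbital of the alkyne and concentrate that orbital on C5. The main interaction should then run from alkyne to azide, and the forecaster mistakenly took it to favour pairing N4 with C5, though an azide's accepting orbital is larger on the terminal nitrogen, N7, than on N4. From this pairing the forecaster expected N4-C5 to be the shorter of the two forming bonds at the transition state, and it expected N7-C9 to be the longer. The forecaster judged that an acceptor-bearing azide meeting a donor-bearing alkyne should trim the barrier below that of unactivated partners. The forecaster pictured forming bonds that would still be long and partners that would have only begun to bend. Together with a strongly exothermic reaction, that should put the transition state in a central position.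

The calculation locates a saddle point with a single imaginary frequency of 371i cm-1. The path has a single stage. The two forming bonds are the natural place to begin. The optimised structure has N4-C5 measuring 2.21 Å at the transition state; the forecast of 2.14 Å for N4-C5 is 0.07 Å shorter than the calculated value and counts as a hit. The other ring closure shows N7-C9 measuring 2.18 Å. The forecast of 2.30 Å for N7-C9 is 0.12 Å longer than the calculated value and counts as a hit. The closed ring offers the yardstick, with N4-C5 measuring 1.37 Å at the product end of the path and N7-C9 measuring 1.37 Å. In the motion across the saddle point, of the stretching of the two forming bonds in the imaginary mode, N7-C9 makes up 68%.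

How far have the two bonds travelled toward the product at this point? Charges are IAO charges and bond orders are Wiberg bond orders in the IAO basis, at B3LYP-D3(BJ)/def2-SVP. The forming bonds show a bond order of 0.27 for N4-C5 at the transition state and a bond order of 0.30 for N7-C9. Inside the partners, the computed structure has a bond order of 2.13 for N1-N7 and a bond order of 2.46 for C5-C9. N4-C5 has made 22% of its change in bond order, and N7-C9 has made 23% of its change in bond order. N7-C9 and N4-C5 are about equally far along at the transition state. On average the two forming bonds stand at 22% of their change in bond order at the transition state, and the blind forecast that the transition state would be central does not hold: the transition state is early.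

What of the frontier orbitals and the charge? The gap from the HOMO of partner A to the LUMO of partner B at B3LYP-D3(BJ)/def2-SVP, 6.4 eV, is larger than the gap from the HOMO of partner B to the LUMO of partner A at B3LYP-D3(BJ)/def2-SVP, 4.3 eV. At the saddle point, partner A has taken up 0.05 e of charge at the transition state, and partner B has given up 0.05 e of charge at the transition state. N4 carries a charge of -0.25 e on N4 at the reactant end of the path and then a charge of -0.17 e on N4 at the transition state; C5 carries a charge of -0.22 e on C5 at the reactant end of the path and then a charge of -0.18 e on C5 at the transition state.

The energies remain. Unless something else is named, barriers are counted from the separated molecules and given in electronic energy, in the gas phase, at ωB97M-V/def2-TZVP//B3LYP-D3(BJ)/def2-SVP. The step as a whole carries a reaction energy of -71.0 kcal/mol at ωB97M-V/def2-TZVP//B3LYP-D3(BJ)/def2-SVP in the gas phase, in electronic energy, between the separate, relaxed molecules of the two sides. The climb to the saddle point can be split between the reshaping of each partner and the contact between them. The 18.4 kcal/mol of electronic energy to distort partner A, the 8.6 kcal/mol of electronic energy to distort partner B and the electronic interaction energy of -13.2 kcal/mol between them add up to the barrier of 13.8 kcal/mol in electronic energy above the separated molecules at B3LYP-D3(BJ)/def2-SVP in the gas phase. The climb itself comes out as a barrier of 19.9 kcal/mol at ωB97M-V/def2-TZVP//B3LYP-D3(BJ)/def2-SVP in the gas phase, in electronic energy, above the separated molecules. The blind forecast of 23.5 kcal/mol for the barrier in electronic energy above the separated molecules at ωB97M-V/def2-TZVP//B3LYP-D3(BJ)/def2-SVP in the gas phase lies 3.6 kcal/mol over the calculated value.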